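On seeing the structures, the forecaster thought of a four-centre elimination of methane from the carbon that bears the hydroxyl group. The reactant is `CC(N)(O)/C(O)=C(\N)O`, with labels `N/C(O)=C(/O)[C:1](N)([OH:5])[CH3:8]`. C1 carries an amino group, the hydroxyl group O5-H5, the methyl carbon C8 and one carbon of the double bond that bears two hydroxyl groups and a second amino group. Between reactant and products C1-C8 breaks, O5-H5 breaks and C8-H5 forms. The products are `N[C:1](=[O:5])/C(O)=C(\N)O` and `[CH4:8]`, and in the drawn amide C1-O5 rises to a double bond. The reacting atoms C1, O5, H5 and C8 make a ring of four atoms at the saddle point.

The forecaster reasoned that the amino group on C1 could lend its lone pair to the developing carbonyl group, and it reasoned that this would support positive character at C1. The forecaster judged this help to be limited. In the forecaster's view a methyl group should be a very poor leaving group, and it should carry carbanion-like character while it takes up the proton inside the small ring. The forecaster argued that the hydroxyl proton would be too weakly acidic and the methyl carbon too weakly basic for an easy transfer, so the barrier was expected to be very high. The forecaster assumed that the bonds given up and the bonds won would roughly balance, so the transition state should be central. From that position the forecaster inferred that the carbon-carbon bond would be clearly stretched and that the new carbon-hydrogen bond would be long, with the proton expected between O5 and C8.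

The geometry of the four-membered ring comes next: the saddle point shows C8-H5 at 1.66 Å and O5-H5 at 1.09 Å and C1-C8 at 2.42 Å at the transition state. For the electronic description, charges are IAO charges and bond orders are Wiberg bond orders in the IAO basis, at B3LYP-D3(BJ)/def2-SVP on the data set's geometries. The calculation gives a C1-C8 bond order of 0.23 at the transition state and a C8-H5 bond order of 0.26. For the bond from oxygen to hydrogen it gives an O5-H5 bond order of 0.52, and for the carbon-oxygen bond a C1-O5 bond order of 1.08. On how far each has come: C1-C8 stands at 77% of its change in bond order, and C8-H5 stands at 26% of its change in bond order. For the third bond, O5-H5 stands at 38% of its change in bond order. Over the set, the three forming and breaking bonds have made 47% of their change in bond order on average. The question of carbanion-like character on the methyl group is one of charge: the calculation puts -0.76 e on C8 and 0.43 e on C1. The transferred hydrogen and its oxygen carry 0.32 e on H5 and -0.58 e on O5.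

With the geometry in hand, the height of the saddle point can be asked for. On the convention: energies are given in electronic energy at B3LYP-D3/TZVP in the gas phase, unless something else is named, and a barrier is counted from the reactant as the data set optimised it on its own. Bond orders and charges are ours, at B3LYP-D3(BJ)/def2-SVP on the geometries of the RGD1 data set; the energies are that set's own, at B3LYP-D3/TZVP; the set assigned the saddle point to this reaction with a trained classifier, and it reports no path followed from it at a DFT level. The calculation gives a 63.9 kcal/mol barrier in electronic energy at B3LYP-D3/TZVP in the gas phase (above the reactant as the data set optimised it on its own). For the balance between the two sides it gives a reaction energy in electronic energy at B3LYP-D3/TZVP in the gas phase (between the molecules of the two sides, each as the data set optimised it on its own) that comes to -17.3 kcal/mol. At this level the reaction lies further downhill than the rough balance that the forecaster assumed. The back reaction, addition of methane to the amide, has a reverse barrier of 81.2 kcal/mol in electronic energy at B3LYP-D3/TZVP in the gas phase (above the separate products, each as the data set optimised it on its own).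

On the barrier: the blind forecast of 72.0 kcal/mol for the barrier in electronic energy at B3LYP-D3/TZVP in the gas phase (above the reactant as the data set optimised it on its own) was 8.1 kcal/mol too high. On the position of the saddle point: the blind forecast that the transition state would be central holds: the transition state is central. On the breaking carbon-carbon bond: the blind forecast of 2.15 Å for C1-C8 at the transition state was 0.27 Å too short. On the forming carbon-hydrogen bond: the forecast of 1.45 Å for C8-H5 was 0.21 Å too short.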